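`C[C@@H:1]1[C:2](=O)[CH:3]=[C:5]1c1c(F)c(F)c(F)c(F)c1F>>C/[CH:1]=[C:5](/c1c(F)c(F)c(F)c(F)c1F)[CH:3]=[C:2]=O`

`C[C@@H:1]1[C:2](=O)[CH:3]=[C:5]1c1ccncc1>>C/[CH:1]=[C:5](/c1ccncc1)[CH:3]=[C:2]=O`

One class holds both reactions shown: taken from left to right as drawn, either one is an electrocyclic ring opening of a cyclobutenone to a vinylketene.

The pentafluorophenyl member and the 4-pyridyl member share one frame. On the left-hand side of each stands a four-membered carbon ring that holds a ketone and one ring double bond. Around that ring, C1 bears a methyl group and a hydrogen, C2 is the carbonyl carbon, C3 bears a hydrogen, and C5 is bonded to both C3 and C1. The double bond of the ring joins C3 and C5. On the right-hand side of each stands an open chain in which the atoms run C1, C5, C3, C2, with the oxygen at the C2 end.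

Between the two sides, C2-C1 breaks, and the ring is gone. C5-C1 rises to a double bond. C2-C3 rises to a double bond, and C2 then carries two double bonds, one to C3 and one to oxygen. C3-C5 drops to a single bond.

The one group changed from member to member is the ring on C5. The pentafluorophenyl member has a benzene ring with five fluorines there, and the 4-pyridyl member has a pyridine ring joined through the carbon para to its nitrogen. On both sides of each reaction this group sits directly on C5, an atom whose bonds change.

One definition serves both members: right-hand side less left-hand side, taken between the reactant and the product, each at its lowest located minimum; structures are not part of the comparison: reactants and products are those optimised at B3LYP-D3(BJ)/def2-SVP for both levels; two reaction energies within 1.0 kcal/mol of each other are too close to call; otherwise the more negative one is named as the lower; only the level changes; the reaction energies stay electronic and in the gas phase. The pentafluorophenyl member has a reaction energy of -0.6 kcal/mol at M06-2X/def2-TZVP, the 4-pyridyl member one of -1.9 kcal/mol, so that the 4-pyridyl member lies 1.3 kcal/mol lower. At ωB97M-V/def2-TZVP the pentafluorophenyl member shows a reaction energy of 1.3 kcal/mol, the 4-pyridyl member one of 0.3 kcal/mol; with a difference of 1.0 kcal/mol no lower member is named. On paper, the 4-pyridyl member's reaction forwards and the pentafluorophenyl member's backwards add up to an exchange, whose energy is the 4-pyridyl member's reaction energy less the pentafluorophenyl member's. As the level changes, the pentafluorophenyl member's reaction energy shifts by +1.9 kcal/mol, the 4-pyridyl member's by +2.2 kcal/mol; the difference between the two changes by 0.3 kcal/mol, from -1.3 kcal/mol to -1.0 kcal/mol. The count for this class covers 350 pairs built from 307 reactions: signs aside, the median is 2.4 kcal/mol for a reaction energy's shift and 0.3 kcal/mol for a difference's change, and 0.6 kcal/mol bounds the change in eight pairs out of ten; 247 pairs can be ranked at M06-2X/def2-TZVP, and at ωB97M-V/def2-TZVP the ranking is unchanged in 229, reversed in none and lost, as too close, in 18; this pair is part of that count. In the case of one more pair from this class, take the difference at ωB97M-V/def2-TZVP to be its value at M06-2X/def2-TZVP: within 0.6 kcal/mol of that value eight times out of ten; of the 247 ranked pairs the ranking survives in 229; for a single reaction energy the median shift is 2.4 kcal/mol, two times the difference's 0.3 kcal/mol or more; whether either level is right in itself, these counts do not say. Held against that rule, this pair's difference changes by 0.3 kcal/mol, within the rule's 0.6 kcal/mol; the 4-pyridyl member lies lower at M06-2X/def2-TZVP, while at ωB97M-V/def2-TZVP no lower member can be named.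

How often such an estimate holds was counted on some computed cases of the class; for further cases it may hold less often.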